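`Cl[C:6]#[N+:1][O-:3].CC(C)(C)/[CH:2]=[CH:4]/[N+](=O)[O-]`

Two bonds have to be made: C6-C2 forms between the carbon of the nitrile oxide and one alkene carbon, and O3-C4 forms between the terminal oxygen and the other alkene carbon. No bond is broken outright. The labelled reaction is `Cl[C:6]#[N+:1][O-:3].CC(C)(C)/[CH:2]=[CH:4]/[N+](=O)[O-]>>CC(C)(C)[C@@H:2]1[C:6](Cl)=[N:1][O:3][C@H:4]1[N+](=O)[O-]`. In the chlorinated partner `Cl[C:6]#[N+:1][O-:3]`, C6 carries the chlorine atom and is drawn with a triple bond to N1, which bears a formal positive charge; O3, bound to N1, bears the formal negative charge. In the alkene `CC(C)(C)/[CH:2]=[CH:4]/[N+](=O)[O-]`, C2 carries the tert-butyl group and C4 carries the nitro group, and the two substituents stand trans across the double bond. In the drawn product `CC(C)(C)[C@@H:2]1[C:6](Cl)=[N:1][O:3][C@H:4]1[N+](=O)[O-]`, the triple bond C6-N1 drops to a double bond and the double bond C2-C4 drops to a single bond. The ring of the product holds five atoms, namely C2, C6, N1, O3 and C4, and the tert-butyl and nitro groups now stand on neighbouring ring carbons.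

The drawn structures leave several things open. How long are the two new bonds at the top of the climb, and what are their bond orders there? Where along the bond changes does the transition state lie? Does the path pass through one stage or through several? How high is the barrier?

A word on conventions comes in here: the bond orders are of Wiberg's kind, in the IAO basis, and energies are given in electronic energy at B3LYP-D3(BJ)/def2-SVP in the gas phase, unless something else is named, and a barrier is counted from the complex of the two partners.

The reacting atoms form a ring of five atoms at the transition state, so both new contacts exist there side by side. The thing to look at in this ring is the pair of distances between the partners, each with its bond order. In the calculation, 31% into the stretch of the path in which the bonds change, the electronic energy at B3LYP-D3(BJ)/def2-SVP in the gas phase stands at 12.5 kcal/mol above the complex of the two partners; C6-C2 is 2.23 Å long (bond order 0.28), O3-C4 is 2.34 Å long (0.19). As for the location of this point, the transition state lies at 31% of the stretch of the path in which the bonds change, and judged by how far the bond changes have come, the transition state is early. On the shape of the profile, the path runs in one stage.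

How far along does each new bond reach the midpoint of its change? For the carbon-carbon contact, C6-C2 is half changed at 44% of the stretch of the path in which the bonds change. For the oxygen-carbon contact, O3-C4 is half changed at 58% of that stretch.

The height of the climb is the next question. The optimised path has a barrier of 12.5 kcal/mol in electronic energy above the complex of the two partners at B3LYP-D3(BJ)/def2-SVP in the gas phase. A single-point energy on the same geometries yields a barrier of 16.1 kcal/mol in electronic energy above the complex of the two partners at ωB97M-V/def2-TZVP//B3LYP-D3(BJ)/def2-SVP in the gas phase.

What remains is the product end of the path. There the same two distances are to be read again, beside the energy of the closing ring. Computed close to the end, 97% into the stretch of the path in which the bonds change, the electronic energy at B3LYP-D3(BJ)/def2-SVP in the gas phase stands at 34.0 kcal/mol below the complex of the two partners; C6-C2 is 1.58 Å long (bond order 0.95), O3-C4 is 1.54 Å long (0.89).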